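What can be said before any energy is known? Start with `COC(OC)[C@:3](C)([CH2:5][CH:8]=[CH2:6])[CH:9]=[CH2:1]`. C3 bears four carbon groups: a methyl group, the dimethoxymethyl group, the vinyl arm C9 and C1, and the allyl arm that begins at C5 and runs through C8 to C6. In the product `COC(OC)/[C:3](C)=[CH:9]/[CH2:1][CH2:6][CH:8]=[CH2:5]` the chain has been re-joined. C6-C1 forms and C5-C3 breaks. C3-C9 rises to a double bond, and so does C8-C5. C9-C1 drops to a single bond, as does C6-C8. The reacting atoms form a ring of six atoms at the transition state, and its shape is a boat.

How high, and in which direction? The forecaster reasoned that the centre at C3 with its four carbon groups weakens its bond to C5. It also reasoned that the product exchanges one of two terminal alkenes for a trisubstituted one, and that C3 would find relief on becoming an alkene carbon. Both effects were expected to push the energy toward the product. For the barrier, the forecaster argued that a boat should cost more than the chair of the unsubstituted parent rearrangement. It thought that the two substituents on C3 would make the breaking bond easier to stretch, and that they would support the developing allyl character, so that part of the boat's penalty should be given back.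

Before a number can answer, its convention has to be fixed: what follows is electronic energy at ωB97M-V/def2-TZVP on geometries from B3LYP-D3(BJ)/def2-SVP in the gas phase wherever nothing else is named, with each barrier counted from the reactant at its lowest located minimum. For this saddle point the calculation finds a barrier of 47.0 kcal/mol in electronic energy above the reactant at its lowest located minimum at ωB97M-V/def2-TZVP//B3LYP-D3(BJ)/def2-SVP in the gas phase. On the height of the climb, the blind forecast of 38.0 kcal/mol for the barrier in electronic energy above the reactant at its lowest located minimum at ωB97M-V/def2-TZVP//B3LYP-D3(BJ)/def2-SVP in the gas phase lies 9.0 kcal/mol under the calculated value. The blind forecast of -8.0 kcal/mol for the reaction energy in electronic energy between the separate, relaxed molecules of the two sides at ωB97M-V/def2-TZVP//B3LYP-D3(BJ)/def2-SVP in the gas phase lies 6.1 kcal/mol under the calculated value.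

Which other numbers may carry the same name? Take the kind of energy, one correction at a time. With the vibrations at rest included, going from electronic energy to electronic energy with zero-point energy at B3LYP-D3(BJ)/def2-SVP in the gas phase lowers the barrier, counted from the reactant at its lowest located minimum, by 1.1 kcal/mol. The enthalpy of activation is the difference in heat content between the saddle point and the starting minimum, thermal energy included. Here going from electronic energy to enthalpy at B3LYP-D3(BJ)/def2-SVP in the gas phase lowers the barrier, counted from the reactant at its lowest located minimum, by 1.5 kcal/mol. Next comes the free energy, where the result is a barrier of 46.8 kcal/mol in free energy (harmonic, 1 M) above the reactant at its lowest located minimum at ωB97M-V/def2-TZVP//B3LYP-D3(BJ)/def2-SVP in the gas phase. What does the handling of the soft vibrations change? With that treatment the step has a barrier of 46.4 kcal/mol in free energy (low modes after Grimme, 1 M) above the reactant at its lowest located minimum at ωB97M-V/def2-TZVP//B3LYP-D3(BJ)/def2-SVP in the gas phase.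

From where is the count taken? A second starting point exists on the path itself, and from it the same saddle point shows a barrier of 44.4 kcal/mol in electronic energy above the minimum at the reactant end of the path at ωB97M-V/def2-TZVP//B3LYP-D3(BJ)/def2-SVP in the gas phase.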